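`CO[C@H:7]1[CH:6]=[CH:1][CH2:3][S:2]1(=O)=O`

Let me work through this. Two bonds have to break: C7-S2 and C3-S2. No bond forms between atoms that were apart. C7-C6 rises to a double bond. C1-C3 rises to a double bond. C6-C1 drops to a single bond. Sulfur dioxide leaves, and a diene stays behind.

I have two rings to compare: `CO[C@H:7]1[CH:6]=[CH:1][CH2:3][S:2]1(=O)=O` and `COc1ccccc1[C@@H:7]1[CH:6]=[CH:1][CH2:3][S:2]1(=O)=O`. The group on C7 is methoxy in one and 2-methoxyphenyl in the other. The two members differ there and nowhere else. C7 loses a bond, to S2. The change therefore sits right on a reacting atom. S2 is bonded to C7 and C3 and carries two oxygens. C3 bears hydrogens alone.

What do I need to know? What does the swap do to the barrier? Does it touch C7-S2 alone, or C3-S2 as well? What happens to the charge on C7? Where does the step end?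

I settle the energy convention now: barriers are counted from the reactant at its lowest located minimum; unless something else is named they are given in electronic energy, in the gas phase, at ωB97M-V/def2-TZVP//B3LYP-D3(BJ)/def2-SVP. Next, the barrier itself. From the 2-methoxyphenyl member to the methoxy member the barrier in electronic energy above the reactant at its lowest located minimum at ωB97M-V/def2-TZVP//B3LYP-D3(BJ)/def2-SVP in the gas phase goes down by 3.4 kcal/mol, from 29.4 kcal/mol to 26.0 kcal/mol.

Now each transition state, and I fix the convention for bonds and charges: bond orders are Wiberg bond orders in the IAO basis and charges are IAO charges, at B3LYP-D3(BJ)/def2-SVP. I start with C7-S2, the bond on the carbon that carries the change. Then I take C3-S2, on the far side of the sulfur. I look at both in the methoxy member: C7-S2 at the transition state of the methoxy member, 2.45 Å, is longer than C3-S2, 2.08 Å. On progress, at the transition state of the methoxy member, C3-S2 is less advanced than C7-S2. I move to the 2-methoxyphenyl member and ask the same thing: C3-S2 at the transition state of the 2-methoxyphenyl member, 2.08 Å, is shorter than C7-S2, 2.44 Å. On progress, at the transition state of the 2-methoxyphenyl member, C3-S2 is less advanced than C7-S2.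

How do the two members compare, item by item? The two members are about the same in the C7-S2 distance, the C3-S2 distance and the charge on C3, all at the transition state. Where does each saddle point sit along the path? The transition state is central in both members.

Now the atoms. C7 carries the change. What charge sits on it? The charge on C7 at the transition state of the 2-methoxyphenyl member, -0.15 e, is more negative than that at the transition state of the methoxy member, 0.06 e. And on S2, the atom that gives up both bonds? The charge on S2 at the transition state of the 2-methoxyphenyl member, 1.55 e, is more positive than that at the transition state of the methoxy member, 1.51 e.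

Where does the step end? Each member ends as its diene plus sulfur dioxide. The reaction energy in electronic energy between the separate, relaxed molecules of the two sides at ωB97M-V/def2-TZVP//B3LYP-D3(BJ)/def2-SVP in the gas phase for the methoxy member, 10.5 kcal/mol, is lower than that for the 2-methoxyphenyl member, 15.6 kcal/mol.

One thing remains, and I go back to the barriers. The barrier in electronic energy above the reactant at its lowest located minimum at B3LYP-D3(BJ)/def2-SVP in the gas phase for the 2-methoxyphenyl member, 16.0 kcal/mol, is higher than that for the methoxy member, 12.6 kcal/mol.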